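What has to happen to the bonds in this step, and how high is its barrier?

Read off `O=C/[C:2]([CH:3]=[CH2:9])=[CH:4]/[CH:5]=[C:8]=O>>O=C[C:2]1=[CH:3][CH2:9][C:8](=O)[CH:5]=[CH:4]1`, the bond to be made is C8-C9. As drawn, from left to right, this step is a six-electron ring closure of a dienylketene to a cyclohexa-2,4-dienone. No bond has to be broken, and bond orders change between atoms that stay joined. The reactant is an open chain. C2 carries a formyl group and a vinyl group, whose double bond C3-C9 ends in the methylene carbon C9. C2 is also double-bonded to C4, C4 is joined by a single bond to C5, and C5 is double-bonded to the ketene carbon C8, which bears the ketene oxygen and no hydrogen. C8-C9 joins the two chain ends and closes a six-membered ring. C3-C9 drops to a single bond and C2-C3 rises to a double bond. C4-C2 drops to a single bond and C5-C4 rises to a double bond. C8-C5 drops to a single bond. In the ring, C8 bears the carbonyl oxygen, and C9 is a methylene carbon between C3 and C8.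

The two barriers told here count from the minimum at the reactant end of the path; in this class one molecule passes through the saddle point; all at B3LYP-D3(BJ)/def2-SVP, geometries and harmonic frequencies too, as an ideal gas at 298.15 K and 1 atm. To reach a free energy of activation the electronic barrier is corrected for zero-point energy, for thermal enthalpy and, through minus the temperature times its change, for entropy. In electronic energy the barrier is 5.6 kcal/mol, in free energy 6.7 kcal/mol: this step's correction comes to +1.1 kcal/mol. By itself the entropy term is +1.9 kcal/mol: on one molecule's way to the saddle point, translation and nearly all rotation stay as they were. +1.0 kcal/mol is the median correction over 66 of the class's steps, and +0.6 kcal/mol to +1.3 kcal/mol holds four in five of them; the step told here lies inside that range. The rule to carry over: electronic barrier plus 1.0 kcal/mol gives the barrier in free energy, within 0.4 kcal/mol for at least four in five counted steps. Checked on this step itself: 6.6 kcal/mol from the rule, 6.7 kcal/mol from the calculation, a distance of 0.1 kcal/mol, inside the margin.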